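`C[N+:5]([C-:8](c1ccc([N+](=O)[O-])cc1)[CH:4]=[CH2:7])=[CH2:6]`

Before any energy enters, the drawing of this case repays a close reading. N5 carries a methyl group and stands between two carbons. One is C6, a methylene end joined to N5 by a double bond. The other is C8, which bears a formal negative charge beside the formal positive charge on N5. C8 also carries a phenyl ring with a nitro group at the para position, and it is bonded to C4 of a vinyl group, whose methylene end is C7. The step as drawn runs `C[N+:5]([C-:8](c1ccc([N+](=O)[O-])cc1)[CH:4]=[CH2:7])=[CH2:6]>>C[N:5]1[C:8](c2ccc([N+](=O)[O-])cc2)=[CH:4][CH2:7][CH2:6]1`.

As drawn, from left to right, this step is a 1,5-electrocyclisation of a C-vinyl azomethine ylide.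

C6-C7 is the new bond, joining the two methylene ends. N5-C6 drops to a single bond, C4-C7 drops to a single bond, and C8-C4 rises to a double bond. The product holds a five-membered ring with one nitrogen, and the formal charges at N5 and C8 are gone.

How high is the saddle point between these two structures? How much of that number belongs to the method used to obtain it? For one saddle point, several numbers are correct at once, each with its own conventions. Here, what follows is electronic energy at ωB97M-V/def2-TZVP on geometries from B3LYP-D3(BJ)/def2-SVP in the gas phase wherever nothing else is named, with each barrier counted from the reactant at its lowest located minimum. The step has a 9.6 kcal/mol barrier in electronic energy above the reactant at its lowest located minimum at ωB97M-V/def2-TZVP//B3LYP-D3(BJ)/def2-SVP in the gas phase.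

The same geometries can then be evaluated with other methods. Side by side, the barrier in electronic energy above the reactant at its lowest located minimum in the gas phase, always with the saddle point and the minima on both sides as optimised at B3LYP-D3(BJ)/def2-SVP, comes to 11.5 kcal/mol at B3LYP-D3(BJ)/def2-SVP, 12.0 kcal/mol at B3LYP-D3(BJ)/def2-TZVP, 10.7 kcal/mol at PBE0-D3(BJ)/def2-TZVP, 10.4 kcal/mol at ωB97X-D/def2-SVP and 9.6 kcal/mol at ωB97M-V/def2-TZVP. Three comparisons take the level of the geometries as their reference. The first changes the basis set within one functional: set against B3LYP-D3(BJ)/def2-SVP, B3LYP-D3(BJ)/def2-TZVP//B3LYP-D3(BJ)/def2-SVP moves the barrier, counted from the reactant at its lowest located minimum, by 0.5 kcal/mol, which counts as about the same, both in electronic energy in the gas phase. The second exchanges the functional as well: set against B3LYP-D3(BJ)/def2-SVP, PBE0-D3(BJ)/def2-TZVP//B3LYP-D3(BJ)/def2-SVP moves the barrier, counted from the reactant at its lowest located minimum, by 0.8 kcal/mol, which counts as about the same, both in electronic energy in the gas phase. The third keeps the basis set and exchanges the functional: set against B3LYP-D3(BJ)/def2-SVP, ωB97X-D/def2-SVP//B3LYP-D3(BJ)/def2-SVP lowers the barrier, counted from the reactant at its lowest located minimum, by 1.1 kcal/mol, both in electronic energy in the gas phase.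

Continuum solvent comes in last, with two models applied to each of two solvents. Taking the solvents in turn, going from the gas phase to a conductor-like polarizable continuum model of acetonitrile at B3LYP-D3(BJ)/def2-SVP, in electronic energy, raises the barrier, counted from the reactant at its lowest located minimum, by 1.1 kcal/mol. With the second model for the same solvent, going from the gas phase to the SMD (solvation model based on density) continuum model of acetonitrile at B3LYP-D3(BJ)/def2-SVP, in electronic energy, moves the barrier, counted from the reactant at its lowest located minimum, by 0.5 kcal/mol, which counts as about the same. For the other solvent, going from the gas phase to a conductor-like polarizable continuum model of toluene at B3LYP-D3(BJ)/def2-SVP, in electronic energy, moves the barrier, counted from the reactant at its lowest located minimum, by 0.4 kcal/mol, which counts as about the same. Its second model completes the set: going from the gas phase to the SMD (solvation model based on density) continuum model of toluene at B3LYP-D3(BJ)/def2-SVP, in electronic energy, moves the barrier, counted from the reactant at its lowest located minimum, by 0.1 kcal/mol, which counts as about the same.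

What remains is where the step leads, from the open chain to the ring. The path ends at a reaction energy of -39.3 kcal/mol in electronic energy between the minima at the two ends of the path at B3LYP-D3(BJ)/def2-SVP in the gas phase. The step has a reaction energy of -47.7 kcal/mol in electronic energy between the minima at the two ends of the path at ωB97M-V/def2-TZVP//B3LYP-D3(BJ)/def2-SVP in the gas phase.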